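`c1cc(-c2c[cH:5][cH:7][cH:2][c:11]2[O:10][CH2:8][CH:6]=[CH2:9])co1`

Notes to self, one step, starting from the drawing. C11 of the benzene ring carries O10, and O10 carries the allyl chain: C8 bound to O10, C6 in the middle, C9 at the terminal methylene end. One ring neighbour of C11 bears the furyl group. The other neighbour is C2, which bears a hydrogen and is joined to C7, and C7 to C5. The reaction as drawn: `c1cc(-c2c[cH:5][cH:7][cH:2][c:11]2[O:10][CH2:8][CH:6]=[CH2:9])co1>>C1=C(c2ccoc2)[C:11](=[O:10])[C@H:2]([CH2:9][CH:6]=[CH2:8])[CH:7]=[CH:5]1`.

As drawn, from left to right, this step is a Claisen-type [3,3]-sigmatropic rearrangement of an allyl vinyl or allyl aryl ether, sulfide or amine.

Two bonds are marked: C2-C9 forms and O10-C8 breaks. In the same step C11-O10 rises to a double bond, C8-C6 rises to a double bond and C6-C9 drops to a single bond. On the right-hand side the ring still has six atoms, and C2 carries its hydrogen and the chain through C9.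

From these structures the forecaster mistook O10-C8 for the weaker of the two marked bonds, though C2-C9 in the dienone is weaker still, and reasoned that O10-C8 would cleave readily. The forecaster argued that building C2-C9 would cost the ring energy, so C2-C9 should lag and O10-C8 should change earlier. The forecaster judged that the cost of forming the dienone would push the transition state toward the product side, and that the early cleavage at O10-C8 would keep it near the middle. The forecaster concluded that the transition state would be central. The forecaster pictured a single concerted event through one transition state and expected no intermediate. The forecaster thought that the ring's loss of benzene bonding should raise the barrier, and that the furyl group should offer little help at C2.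

Now the path. Here the level is B3LYP-D3(BJ)/def2-SVP in the gas phase, energies are told in electronic energy and a barrier is measured from the minimum at the reactant end of the path, save where something else is named. By bond order is meant the Wiberg bond order in the IAO basis.

The atoms to watch are C2, C9, O10 and C8. In the calculation, at 50% of the stretch of the path in which the bonds change, the electronic energy at B3LYP-D3(BJ)/def2-SVP in the gas phase is 28.7 kcal/mol above the minimum at the reactant end of the path, with C2-C9 at 2.26 Å (bond order 0.33), O10-C8 at 2.14 Å (0.29).

Where does the transition state lie? The transition state lies at 52% of the stretch of the path in which the bonds change. The blind forecast that the transition state would be central holds: judged by how far the bond changes have come at the transition state, 53% on average (under 40% early, over 60% late), the transition state is central; the per cent of the stretch says where it lies on the way, which is another measure.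

How high is that saddle point? The climb comes out as a barrier of 36.3 kcal/mol above the minimum at the reactant end of the path, in electronic energy at ωB97M-V/def2-TZVP//B3LYP-D3(BJ)/def2-SVP in the gas phase. Along the path itself the climb comes out as a barrier of 28.8 kcal/mol above the minimum at the reactant end of the path, in electronic energy at B3LYP-D3(BJ)/def2-SVP in the gas phase. The blind forecast of 31.0 kcal/mol for the barrier in electronic energy above the minimum at the reactant end of the path at B3LYP-D3(BJ)/def2-SVP in the gas phase proved 2.2 kcal/mol too high.

Do C2-C9 and O10-C8 change together or one after the other? The blind forecast that O10-C8 would change before C2-C9 along the path holds: along the path C2-C9 lags behind O10-C8. In numbers, O10-C8 reaches half of its change at 36% of the stretch of the path in which the bonds change, and C2-C9 reaches half of its change at 62% of that stretch. The blind forecast that the path would run in one stage holds: the path has a single stage.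

Back to C2-C9 and O10-C8: at 75% of the stretch of the path in which the bonds change, the electronic energy at B3LYP-D3(BJ)/def2-SVP in the gas phase is 24.4 kcal/mol above the minimum at the reactant end of the path, with C2-C9 at 1.96 Å (bond order 0.63), O10-C8 at 2.37 Å (0.11).

The path goes on beyond the point at 75% of that stretch: the energy there is still 16.7 kcal/mol above the minimum at the product end of the path. Then comes a reaction energy of 7.7 kcal/mol between the minima at the two ends of the path, in electronic energy at B3LYP-D3(BJ)/def2-SVP in the gas phase.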